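`N#CC[C@@H:8]([CH3:2])[O:5][CH:3]=[O:4]`

Four substituents sit on C8 of the ester `[CH3:2][C@H:8](CC#N)[O:5][CH:3]=[O:4]`: a hydrogen, a methyl group whose carbon is C2, a cyanomethyl group, and the oxygen O5 of a formate group. The reaction as drawn is `N#CC[C@@H:8]([CH3:2])[O:5][CH:3]=[O:4]>>N#CC[CH:8]=[CH2:2].[O:5]=[CH:3][OH:4]`. The step drawn here, read from left to right, is an ester pyrolysis (syn elimination of an acid from a carboxylic or carbonic ester).

The reactant is a neutral formate ester of a secondary carbon, and C8 is its one stereocentre. The formate group consists of O5, the carbon C3, which bears a hydrogen of its own, and the carbonyl oxygen O4. H2 is one of the three hydrogens on C2. The cyano group stands one methylene away from C8, and neither that methylene nor the cyano group carries a bond on the list of changes. The hydrogen on C3 and the hydrogen on C8 also stay where they are drawn.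

Two bonds break, H2-C2 and C8-O5, and one forms, H2-O4. In the same step C2-C8 rises to a double bond, O5-C3 rises to a double bond, and C3-O4 drops to a single bond. At the transition state the reacting atoms H2, C2, C8, O5, C3 and O4 form a ring of six atoms. One molecule becomes two: the nitrile `[CH2:2]=[CH:8]CC#N`, whose new carbon-carbon double bond has a methylene end at C2 and the cyanomethyl group and a hydrogen on C8, and formic acid, `[O:5]=[CH:3][OH:4]`, in which O4 now bears the former H2 and O5 is the carbonyl oxygen. The stereocentre at C8 is gone.

Both barriers are electronic energies in the gas phase, counted from the reactant at its lowest located minimum, on geometries from B3LYP-D3(BJ)/def2-SVP. This step's barrier reads 48.8 kcal/mol at B3LYP-D3(BJ)/def2-SVP and 48.0 kcal/mol at B3LYP-D3(BJ)/def2-TZVP, a move by -0.8 kcal/mol. Over 202 steps of the class, computed alike, that change has a median of -1.0 kcal/mol; its middle eight tenths run from -1.7 kcal/mol to +0.1 kcal/mol: this step lies inside that span. Add the class's median to a barrier at B3LYP-D3(BJ)/def2-SVP: in eight of ten or more of these steps the sum lay within 1.1 kcal/mol of the barrier at B3LYP-D3(BJ)/def2-TZVP; on a next step of the class allow for as much. On this step itself 48.8 kcal/mol with the median added gives 47.8 kcal/mol, 0.2 kcal/mol from the 48.0 kcal/mol at B3LYP-D3(BJ)/def2-TZVP: within that allowance; taken as it is, the barrier at B3LYP-D3(BJ)/def2-SVP misses that at B3LYP-D3(BJ)/def2-TZVP by 0.8 kcal/mol; this step is itself among the 202 steps counted.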